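Student: How high is the barrier when the isopropenyl carbon moves from one amidine nitrogen to the other, and what does the transition state look like?

Tutor: The forecaster thought at once of a carbon that must cross a unit of three atoms. Let me set out what is drawn, and then follow that reasoning. The reactant is `[H]/[N:8]=[C:4](\C)[N:3](N)[C:9](=C)C` and the product is `C=[C:9](C)[NH:8]/[C:4](C)=[N:3]/N`. C9 carries a methyl group and a terminal methylene group. In the reactant it is bonded to N3, which also bears an amino group. In the product it is bonded to N8. That means N3-C9 breaks and C9-N8 forms. In the drawn structures N3-C4 rises to a double bond and C4-N8 drops to a single bond. The reacting atoms N3, C4, N8 and C9 form a ring of four atoms at the transition state.

The forecaster reasoned that such a small ring would give poor overlap at both partial bonds at once. It expected this to put the barrier well above that of an ordinary polar addition. The forecaster thought that the groups on C9 could spread some positive character and would help only a little. It also reasoned that the amino group on N3 should make N3 a better nitrogen to leave from, and that the product should lie below the reactant. From this the forecaster concluded that the transition state would be central. Both partial bonds to C9 were expected to be stretched to nearly equal lengths, with the breaking one expected to be very slightly the shorter.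

Now to the calculation, beginning with the geometry. The optimised saddle point has C9-N8 at 1.80 Å at the transition state. For this new bond, the forecast of 1.98 Å for C9-N8 was 0.18 Å too long. The old bond starts with N3-C9 at 1.44 Å at the reactant end of the path, and the saddle point shows N3-C9 at 1.78 Å at the transition state. The forecast of 1.94 Å for N3-C9 was 0.16 Å too long.

How far have the two bonds come by then? A word on terms: by bond order is meant the Wiberg bond order in the IAO basis, by charge the IAO charge, at B3LYP-D3(BJ)/def2-SVP. In these terms C9-N8 has covered 50% of the way to its product bond order at the transition state, and N3-C9 has covered 42% of the way to its product bond order. Put as one figure, on average the two forming and breaking bonds stand at 46% of their change in bond order. On the place of the saddle point along the path, the blind forecast that the transition state would be central holds: the saddle point is central.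

That leaves your question about the height. The convention is this: the level is M06-2X/def2-TZVP//B3LYP-D3(BJ)/def2-SVP in the gas phase and the energies are given in electronic energy, unless something else is named; a barrier is counted from the minimum at the reactant end of the path. The calculation finds a barrier in electronic energy above the minimum at the reactant end of the path at M06-2X/def2-TZVP//B3LYP-D3(BJ)/def2-SVP in the gas phase that comes to 56.4 kcal/mol. Against that value, the blind forecast of 42.0 kcal/mol for the barrier in electronic energy above the minimum at the reactant end of the path at M06-2X/def2-TZVP//B3LYP-D3(BJ)/def2-SVP in the gas phase was 14.4 kcal/mol too low.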